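Here is the step on the board: `O=[S:10]1(=O)[CH2:1][CH:5]=[CH:6][CH:3]=[CH:7][C:8]1(c1ncco1)c1ncco1>>O=[S:10]=O.c1coc([C:8](c2ncco2)=[CH:7]/[CH:3]=[CH:6]\[CH:5]=[CH2:1])n1`. Which bonds have to change? Two bonds have to break, C1-S10 and C8-S10, and S10 leaves the seven-membered ring with its two oxygens. Nothing new has to be made between atoms that were apart. Along the carbon chain, C1-C5 rises to a double bond, C6-C3 rises to a double bond and C7-C8 rises to a double bond, while C5-C6 drops to a single bond and C3-C7 drops to a single bond. C8 carries two five-membered rings, each with one nitrogen and one oxygen.

As drawn, from left to right, this step is a cheletropic loss of sulfur dioxide from a 2,7-dihydrothiepine 1,1-dioxide to a hexa-1,3,5-triene whose middle double bond is cis along the chain.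

The saddle point and the minima on both sides were optimised at B3LYP-D3(BJ)/def2-SVP, and every other level you meet here is a single point on those geometries. So what is open? How high is the barrier, what is the reaction energy, and how far do these numbers differ from level to level?

Barriers are counted from the reactant at its lowest located minimum; unless something else is named they are given in electronic energy, in the gas phase, at B3LYP-D3(BJ)/def2-SVP. For the level of the geometries, the calculation gives an 11.6 kcal/mol barrier in electronic energy above the reactant at its lowest located minimum at B3LYP-D3(BJ)/def2-SVP in the gas phase. Beside it stands a reaction energy of -3.1 kcal/mol in electronic energy between the separate, relaxed molecules of the two sides at B3LYP-D3(BJ)/def2-SVP in the gas phase.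

Now take the other levels, one functional after another. What does B3LYP/def2-SVP give? You get a 10.5 kcal/mol barrier in electronic energy above the reactant at its lowest located minimum at B3LYP/def2-SVP//B3LYP-D3(BJ)/def2-SVP in the gas phase. With it goes a reaction energy of -16.9 kcal/mol in electronic energy between the separate, relaxed molecules of the two sides at B3LYP/def2-SVP//B3LYP-D3(BJ)/def2-SVP in the gas phase. Set against B3LYP-D3(BJ)/def2-SVP, B3LYP/def2-SVP//B3LYP-D3(BJ)/def2-SVP lowers the barrier, counted from the reactant at its lowest located minimum, by 1.1 kcal/mol, both in electronic energy in the gas phase.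

Next comes PBE0-D3(BJ)/def2-SVP, on the same structures. How high is the saddle point now? You read off a 19.0 kcal/mol barrier in electronic energy above the reactant at its lowest located minimum at PBE0-D3(BJ)/def2-SVP//B3LYP-D3(BJ)/def2-SVP in the gas phase. The two ends of the step stand at a reaction energy of 6.8 kcal/mol in electronic energy between the separate, relaxed molecules of the two sides at PBE0-D3(BJ)/def2-SVP//B3LYP-D3(BJ)/def2-SVP in the gas phase. Set against B3LYP-D3(BJ)/def2-SVP, PBE0-D3(BJ)/def2-SVP//B3LYP-D3(BJ)/def2-SVP raises the barrier, counted from the reactant at its lowest located minimum, by 7.4 kcal/mol, both in electronic energy in the gas phase.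

Then you have a pair, ωB97X-D/def2-SVP and ωB97X-D/6-311+G(d,p), one basis set after the other. The def2-SVP member of the pair yields a 22.9 kcal/mol barrier in electronic energy above the reactant at its lowest located minimum at ωB97X-D/def2-SVP//B3LYP-D3(BJ)/def2-SVP in the gas phase. Alongside it you find a reaction energy of 1.5 kcal/mol in electronic energy between the separate, relaxed molecules of the two sides at ωB97X-D/def2-SVP//B3LYP-D3(BJ)/def2-SVP in the gas phase. Set against B3LYP-D3(BJ)/def2-SVP, ωB97X-D/def2-SVP//B3LYP-D3(BJ)/def2-SVP raises the barrier, counted from the reactant at its lowest located minimum, by 11.3 kcal/mol, both in electronic energy in the gas phase.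

And with the other basis set? The answer is a 22.1 kcal/mol barrier in electronic energy above the reactant at its lowest located minimum at ωB97X-D/6-311+G(d,p)//B3LYP-D3(BJ)/def2-SVP in the gas phase. Its companion is a reaction energy of -1.2 kcal/mol in electronic energy between the separate, relaxed molecules of the two sides at ωB97X-D/6-311+G(d,p)//B3LYP-D3(BJ)/def2-SVP in the gas phase. Set against B3LYP-D3(BJ)/def2-SVP, ωB97X-D/6-311+G(d,p)//B3LYP-D3(BJ)/def2-SVP raises the barrier, counted from the reactant at its lowest located minimum, by 10.5 kcal/mol, both in electronic energy in the gas phase.

One level remains, ωB97M-V/def2-TZVP. What does it give you? The saddle point comes out with a 28.5 kcal/mol barrier in electronic energy above the reactant at its lowest located minimum at ωB97M-V/def2-TZVP//B3LYP-D3(BJ)/def2-SVP in the gas phase. For the whole step you have a reaction energy of 4.4 kcal/mol in electronic energy between the separate, relaxed molecules of the two sides at ωB97M-V/def2-TZVP//B3LYP-D3(BJ)/def2-SVP in the gas phase. Set against B3LYP-D3(BJ)/def2-SVP, ωB97M-V/def2-TZVP//B3LYP-D3(BJ)/def2-SVP raises the barrier, counted from the reactant at its lowest located minimum, by 16.9 kcal/mol, both in electronic energy in the gas phase.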